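What happens to the bonds in `CC(C)C[C:4]1=[C:10](C)[CH2:1][CH:5]=[CH:2][CH2:9]1>>CC(C)C[c:4]1[c:10](C)[cH:1][cH:5][cH:2][cH:9]1.[H][H]`, and how high is the barrier?

At first sight the forecaster thought that H9 and H1 would leave the ring in one concerted motion and bond to each other. As drawn, from left to right, this step is a loss of dihydrogen from a cyclohexa-1,4-diene to an arene.

Let us read the drawing slowly. The ring has six carbon atoms. C1 carries H1 and C9 carries H9, and these two saturated carbons lie across the ring from each other. C4 bears the isobutyl group and C10 bears the methyl group, and a double bond joins them. A second double bond joins C5 and C2. On the product side the same six carbons form the arene ring, and H9 and H1 have left as one molecule. So three bonds are at stake: H9-H1 forms, H9-C9 breaks and C1-H1 breaks.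

The forecaster reasoned that the methyl and isobutyl groups would matter little to the barrier. It argued that both groups sat on alkene carbons and not on the carbons losing hydrogen. It expected a barrier close to that of the parent ring. It reasoned that two carbon-hydrogen bonds would have to stretch before the ring could draw on its new stabilisation. For the transition state the forecaster pictured the two breaking bonds stretched alike and H9-H1 already close, though still beyond its final value. It concluded that the need for two bonds to move in concert would keep the saddle near the middle of the path. The forecaster judged that the transition state would be central.

Now let us go through the calculation, one question at a time. We begin with the height of the climb, and that needs a convention: energies are given in electronic energy at M06-2X/def2-TZVP//B3LYP-D3(BJ)/def2-SVP in the gas phase, unless something else is named, and a barrier is counted from the reactant at its lowest located minimum. For the loss of dihydrogen from `CC1=C(CC(C)C)CC=CC1`, the calculation gives a barrier in electronic energy above the reactant at its lowest located minimum at M06-2X/def2-TZVP//B3LYP-D3(BJ)/def2-SVP in the gas phase that comes to 49.8 kcal/mol. The blind forecast of 46.0 kcal/mol for the barrier in electronic energy above the reactant at its lowest located minimum at M06-2X/def2-TZVP//B3LYP-D3(BJ)/def2-SVP in the gas phase was 3.8 kcal/mol too low. Between the two sides of the drawing stands a -0.6 kcal/mol reaction energy in electronic energy between the separate, relaxed molecules of the two sides at M06-2X/def2-TZVP//B3LYP-D3(BJ)/def2-SVP in the gas phase.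

Next comes the transition state itself. The optimised structure has a single imaginary frequency of 1426i cm-1, and the path has a single stage.

Let us take the lengths one at a time, beginning with the bonds that break. The reactant starts with an H9-C9 distance of 1.11 Å at the reactant end of the path and a C1-H1 distance of 1.11 Å. The optimised transition state then has an H9-C9 distance of 1.51 Å at the transition state. The forecast of 1.45 Å for H9-C9 was 0.06 Å too short, which counts as a hit. Turning across the ring, H9-C9 at the transition state, 1.51 Å, and C1-H1, 1.50 Å, are about the same.

Now for the new bond between the two hydrogens. The product end gives the yardstick, with an H9-H1 distance of 0.76 Å at the product end of the path. The transition state has an H9-H1 distance of 1.03 Å at the transition state. The forecast of 0.96 Å for H9-H1 was 0.07 Å too short, which counts as a hit.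

A second measure helps here, and it needs its own convention: bond orders are Wiberg bond orders in the IAO basis and charges are IAO charges, at B3LYP-D3(BJ)/def2-SVP. The ring has its own bonds to watch. Around C9, the ring bonds drawn single in the reactant show a bond order of 1.16 for C9-C4 at the transition state and a bond order of 1.21 for C9-C2. Around C1, the matching pair shows a bond order of 1.16 for C10-C1 and a bond order of 1.21 for C1-C5. The two ring bonds drawn double in the reactant show a bond order of 1.64 for C4-C10 and a bond order of 1.69 for C5-C2.

What of the charges on the atoms taking part? For the hydrogen on C9, the calculation places a charge of 0.13 e on H9 at the reactant end of the path beside a charge of 0.03 e on H9 at the transition state. Its carbon shows a charge of -0.24 e on C9 at the reactant end of the path beside a charge of -0.16 e on C9 at the transition state. The other hydrogen has a charge of 0.13 e on H1 at the reactant end of the path beside a charge of 0.03 e on H1 at the transition state. Its carbon has a charge of -0.24 e on C1 at the reactant end of the path beside a charge of -0.16 e on C1 at the transition state.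

And what does the motion across the saddle consist of? H9-H1 makes up 47% of the stretching of the three forming and breaking bonds in the imaginary mode. H9-C9 makes up 27% of the stretching of the three forming and breaking bonds in the imaginary mode, and C1-H1 makes up 27% of the stretching of the three forming and breaking bonds in the imaginary mode.

Finally, we come to the three bonds that the drawing marks as changing. The transition state carries a bond order of 0.46 for H9-C9 at the transition state, a bond order of 0.46 for C1-H1 and a bond order of 0.43 for H9-H1. H9-C9 has covered 51% of the way to its product bond order, and C1-H1 has covered 51% of the way to its product bond order. H9-H1 has covered 43% of the way to its product bond order. At the transition state, H9-C9 and C1-H1 are about equally far along, and along the path H9-C9 and C1-H1 change together. The three forming and breaking bonds have made 48% of their change in bond order on average at the transition state. The blind forecast that the transition state would be central holds: this is a central transition state.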